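All the forecaster could see was the drawing of the reaction and the bonds that change, with no number from any calculation. The drawing is `CC(C)/[CH:3]=[S+:8]/[O-:1].C[C:6](C(=O)C(F)(F)F)=[CH2:9]>>CC(C)[C@H:3]1[S:8][O:1][C@:6](C)(C(=O)C(F)(F)F)[CH2:9]1`. As drawn, from left to right, this step is a 1,3-dipolar cycloaddition of a sulfine (a thiocarbonyl oxide) to an alkene. Partner A is `CC(C)/[CH:3]=[S+:8]/[O-:1]`, which bears O1, C3 and S8, and partner B is `[CH2:9]=[C:6](C)C(=O)C(F)(F)F`, which bears C6 and C9. In partner A, C3 carries the isopropyl group and one hydrogen and is double-bonded to S8, which also bears O1. In partner B, C6 carries a methyl group and the trifluoroacetyl group and is double-bonded to the methylene carbon C9. Two bonds form, C3-C9 and O1-C6. The product is a five-membered ring in which sulfur and oxygen sit side by side.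

The forecaster thought C3 would be the nucleophilic end of partner A. It thought O1 would be a weakly bonding end and mistook it for a soft one, though the oxygen is the hard end of a sulfine. The forecaster reasoned that the trifluoroacetyl group on C6 would pull electrons hard and leave the methylene end C9 as the electrophilic site. It expected C3 to attack C9 with that bond in front at the saddle point. O1 should close on the substituted C6 much later, and the forecaster expected the carbon-oxygen distance to be clearly longer than the carbon-carbon one. The forecaster judged that a reactive dipole and a strongly activated alkene should bring the barrier down. It reasoned that the extra substitution at C6 and the charge reorganisation at sulfur should cost something. From that balance it guessed a figure for the barrier. The forecaster expected an early transition state from a strongly exothermic ring closure with both forming bonds still long.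

Now the height of the climb. Unless something else is named, an energy here is an electronic energy at ωB97X-D/def2-TZVP on geometries from B3LYP-D3(BJ)/def2-SVP in the gas phase, and a barrier is counted from the complex of the two partners. For this pair the calculation gives a barrier of 20.1 kcal/mol in electronic energy above the complex of the two partners at ωB97X-D/def2-TZVP//B3LYP-D3(BJ)/def2-SVP in the gas phase. The blind forecast of 13.0 kcal/mol for the barrier in electronic energy above the complex of the two partners at ωB97X-D/def2-TZVP//B3LYP-D3(BJ)/def2-SVP in the gas phase was 7.1 kcal/mol too low. The whole path comes with a -23.6 kcal/mol reaction energy in electronic energy between the minima at the two ends of the path at ωB97X-D/def2-TZVP//B3LYP-D3(BJ)/def2-SVP in the gas phase. The path has a single stage.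

Next comes the geometry of the saddle point. Take the new carbon-carbon bond: the optimised structure has C3-C9 measuring 2.08 Å at the transition state. The forecast of 2.20 Å for C3-C9 was 0.12 Å too long, which counts as a hit. The new carbon-oxygen bond stands at O1-C6 measuring 2.42 Å. The forecast of 2.55 Å for O1-C6 was 0.13 Å too long, which counts as a hit. The finished ring has C3-C9 measuring 1.54 Å at the product end of the path and O1-C6 measuring 1.44 Å.

A chemist reading this result will want the bonding as well as the distances. Charges are IAO charges and bond orders are Wiberg bond orders in the IAO basis, at B3LYP-D3(BJ)/def2-SVP. On that count the saddle point has a C3-C9 bond order of 0.47 at the transition state and an O1-C6 bond order of 0.20. The bonds already present in the two partners stand at a C3-S8 bond order of 1.26, a C9-C6 bond order of 1.43 and an S8-O1 bond order of 1.19. For the pair of forming bonds the calculation puts a synchronicity of 0.62 at the transition state. C3-C9 is further along than O1-C6 at the transition state. C3-C9 has made 47% of its change in bond order at the transition state, and O1-C6 has made 21% of its change in bond order. The two forming bonds have made 34% of their change in bond order on average. The blind forecast that the transition state would be early holds: the saddle point is early.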